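`FC(F)(F)c1ccc(/[CH:8]=[CH:2]/[CH2:4][SiH3:3])cc1>>FC(F)(F)c1ccc([C@@H:8]([CH:2]=[CH2:4])[SiH3:3])cc1`

`CC(C)/[CH:8]=[CH:2]/[CH2:4][SiH3:3]>>CC(C)[C@H:8]([CH:2]=[CH2:4])[SiH3:3]`

As drawn, from left to right, either reaction is a 1,3-silyl shift of an allylsilane.

One change separates the two drawings: the group on C8. In the 4-(trifluoromethyl)phenyl member it is a benzene ring carrying a trifluoromethyl group para to C8; in the isopropyl member it is an isopropyl group, joined through its central carbon. The rest of the skeleton is common to both. Each reactant is a three-carbon chain of C8, C2 and C4, with C2-C8 drawn as a trans double bond and C4 a methylene carrying the silyl group through Si3. Note for later: the silicon holds three hydrogens besides C4. In both members Si3-C8 forms and Si3-C4 breaks, while C2-C8 drops to a single bond and C4-C2 rises to a double bond. The varied group sits directly on a reacting atom: C8 takes the new bond to silicon, and the group's own bond to C8 stays untouched. In each product, C8 carries one hydrogen, the silyl group, the varied group and a vinyl group made of C2 and C4, with C4 now a terminal methylene. C8 is a stereocentre as drawn.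

A barrier means, for both members, the height above the reactant at its lowest located minimum; the barriers are told in electronic energy, all of them at B3LYP-D3(BJ)/def2-SVP; both media are asked on one set of geometries, optimised in the gas phase; which barrier is the lower is said only for gaps over 1.0 kcal/mol.

In the gas phase the barrier is 47.5 kcal/mol for the 4-(trifluoromethyl)phenyl member and 51.0 kcal/mol for the isopropyl member: the 4-(trifluoromethyl)phenyl member has the lower one, by 3.5 kcal/mol.

The barriers in a conductor-like polarizable continuum model of acetonitrile are 46.4 kcal/mol for the 4-(trifluoromethyl)phenyl member and 50.3 kcal/mol for the isopropyl member; the 4-(trifluoromethyl)phenyl member's is the lower by 3.9 kcal/mol.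

Between the gas phase and the conductor-like model of acetonitrile the two barriers move by -1.1 kcal/mol (the 4-(trifluoromethyl)phenyl member) and -0.7 kcal/mol (the isopropyl member); the gap, the isopropyl member's barrier less the 4-(trifluoromethyl)phenyl member's, goes from +3.5 kcal/mol to +3.9 kcal/mol: a move of 0.4 kcal/mol.

Across 245 counted pairs of 186 reactions in this class, the sizes of the moves have these medians: 1.1 kcal/mol for a barrier, 0.3 kcal/mol for a gap; for eight of ten gaps the move is 0.9 kcal/mol or less; among the 158 pairs with a called gap in the gas phase the order is the same in the conductor-like model of acetonitrile for 152, the other way round for none and too close to call for 6; this pair is one of those counted.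

Should a further pair of this class come up, the gap in the gas phase stands for the gap in the conductor-like model of acetonitrile, give or take 0.9 kcal/mol in eight cases of ten; a single barrier is another matter: its median move, 1.1 kcal/mol, is at least twice the gap's, 0.3 kcal/mol; how true the continuum model is lies outside these numbers.

With 0.4 kcal/mol, the move of this pair's gap lies within the 0.9 kcal/mol that eight of ten keep; and the order stands: the lower barrier is the 4-(trifluoromethyl)phenyl member's in the gas phase and in the conductor-like model of acetonitrile.

How often such an estimate holds was counted on some computed cases of the class; for further cases it may hold less often.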